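Start with what the drawing shows you: `COc1cccc(/[C:4](=[CH:3]/[CH-:2][N+:9]#[C:5]C)[CH3:7])c1>>COc1cccc([C:4](/[CH:3]=[CH:2]\[N:9]=[CH:5]\C)=[CH2:7])c1`. On the left, C4 carries a methoxyphenyl ring and a methyl group, C7, and H7 is one of the hydrogens of that methyl group. C4 is doubly bonded to C3, C3 is joined to C2, and C2 is bonded to N9, which is triply bonded to C5. C5 carries a methyl group of its own. Where are the formal charges? C2 bears the negative one and N9 the positive one.

The step drawn here, read from left to right, is a [1,6] shift of hydrogen from a methyl group, cis to the dipole on the far carbon of the vinyl group, to the nitrile carbon of a C-vinyl nitrile ylide, giving a 2-azatriene.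

What must change? The H7-C7 bond breaks and the H7-C5 bond forms. C7-C4 rises to a double bond, C4-C3 drops to a single bond, C3-C2 rises to a double bond and N9-C5 drops to a double bond.

Now for your questions. How high is the barrier of this step? How does that number move when you change the kind of energy? And from which point do you count it?

Fix one convention: the setting, unless another is named: electronic energy, ωB97M-V/def2-TZVP//B3LYP-D3(BJ)/def2-SVP, the gas phase, with a barrier measured from the reactant at its lowest located minimum. Begin with the bare electronic energy: the step has a 14.1 kcal/mol barrier above the reactant at its lowest located minimum, in electronic energy at ωB97M-V/def2-TZVP//B3LYP-D3(BJ)/def2-SVP in the gas phase. What does zero-point energy do to that? You arrive at an 11.9 kcal/mol barrier above the reactant at its lowest located minimum, in electronic energy with zero-point energy at ωB97M-V/def2-TZVP//B3LYP-D3(BJ)/def2-SVP in the gas phase.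

The enthalpy of activation is the difference in enthalpy between the saddle point and the reactant: electronic energy, zero-point energy and thermal energy, with the pressure-volume term. For this step, the calculation finds an 11.0 kcal/mol barrier above the reactant at its lowest located minimum, in enthalpy at ωB97M-V/def2-TZVP//B3LYP-D3(BJ)/def2-SVP in the gas phase. Turn to free energy in the harmonic treatment, and you are looking at a 13.5 kcal/mol barrier above the reactant at its lowest located minimum, in free energy (harmonic, 1 atm) at ωB97M-V/def2-TZVP//B3LYP-D3(BJ)/def2-SVP in the gas phase. What about the low modes? Their treatment brings you to a 13.1 kcal/mol barrier above the reactant at its lowest located minimum, in free energy (low modes after Grimme, 1 atm) at ωB97M-V/def2-TZVP//B3LYP-D3(BJ)/def2-SVP in the gas phase. The standard state comes next. Harmonic modes give a 13.5 kcal/mol barrier above the reactant at its lowest located minimum, in free energy (harmonic, 1 M) at ωB97M-V/def2-TZVP//B3LYP-D3(BJ)/def2-SVP in the gas phase. With the low modes treated as before, the step has a 13.1 kcal/mol barrier above the reactant at its lowest located minimum, in free energy (low modes after Grimme, 1 M) at ωB97M-V/def2-TZVP//B3LYP-D3(BJ)/def2-SVP in the gas phase.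

So far each count has begun at the reactant at its lowest located minimum. The minimum at the reactant end of the path is a starting point of its own. From that minimum the step has a 12.1 kcal/mol barrier above the minimum at the reactant end of the path, in electronic energy at ωB97M-V/def2-TZVP//B3LYP-D3(BJ)/def2-SVP in the gas phase.

Where does the step lead? The path has a reaction energy that comes to -16.8 kcal/mol between the minima at the two ends of the path, in electronic energy at B3LYP-D3(BJ)/def2-SVP in the gas phase. The step has a reaction energy that comes to -24.2 kcal/mol between the minima at the two ends of the path, in electronic energy at ωB97M-V/def2-TZVP//B3LYP-D3(BJ)/def2-SVP in the gas phase.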